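Let us put on the board what the forecaster had in front of it: `CO[CH2:6][C@H:5](C#N)[O:9][C:2](C)=[O:1]>>CO/[CH:6]=[CH:5]/C#N.C[C:2](=[O:9])[OH:1]`. The forecaster pictured a six-membered cyclic arrangement with the carbonyl oxygen O1 reaching over to H6 on C6. It reasoned that C5-O9 would break in that same event and leave a double bond between C5 and C6. As drawn, from left to right, this step is an ester pyrolysis (syn elimination of an acid from a carboxylic or carbonic ester).

Now we read the groups off the left-hand side. The cyano group and O9 both sit on C5, and the methoxy group and H6 both sit on C6. The forecaster expected C5 to carry a partial positive charge at the transition state. It reasoned that the cyano group on C5 would resist that charge and push the barrier up. The methoxy group on C6 should help on the other side by feeding its lone pair into the forming double bond. The forecaster thought that the transition state would gain some conjugative stabilisation from the push-pull alkene taking shape. The forecaster concluded that the two pulls would nearly balance, with a slight net lowering of the barrier.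

For the proton, the forecaster pictured H6 roughly midway between C6 and O1. It expected H6-C6 to be stretched and H6-O1 to be still long. The transition state should look central, with C5-O9 partly broken and the double bond partly formed.

Now we turn to the calculation and walk along the path. The path runs in one stage. Its saddle point has a single imaginary frequency of 1335i cm-1. Let us carry H6 from C6 across to O1, one bond at a time. The carbon side starts from H6-C6 at 1.10 Å at the reactant end of the path and reaches H6-C6 at 1.30 Å at the transition state. The forecast of 1.36 Å for H6-C6 turned out 0.06 Å too long, which counts as a hit. Over on the oxygen side, the acid holds H6-O1 at 0.97 Å at the product end of the path, and the saddle point holds H6-O1 at 1.32 Å at the transition state. The forecast of 1.24 Å for H6-O1 turned out 0.08 Å too short, which counts as a hit. The remaining breaking bond carries C5-O9 at 1.43 Å at the reactant end of the path and then C5-O9 at 1.99 Å at the transition state.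

How does the motion at the saddle point divide among these bonds? For the two bonds to the moving hydrogen, of the stretching of the three forming and breaking bonds in the imaginary mode, H6-O1 makes up 51%, and of the stretching of the three forming and breaking bonds in the imaginary mode, H6-C6 makes up 48%. For the remaining bond, of the stretching of the three forming and breaking bonds in the imaginary mode, C5-O9 makes up 1%.

Lengths and motion are one view of the saddle point, and bonding is another. By bond order is meant the Wiberg bond order in the IAO basis, by charge the IAO charge, at B3LYP-D3(BJ)/def2-SVP. The three bonds that form or break stand at H6-C6 with a bond order of 0.48 at the transition state, H6-O1 with a bond order of 0.35 and C5-O9 with a bond order of 0.37. The skeleton of the ring answers with C6-C5 with a bond order of 1.27, O9-C2 with a bond order of 1.43 and C2-O1 with a bond order of 1.42. How far has each bond come? H6-C6 has made 48% of its change in bond order, and H6-O1 has made 42% of its change in bond order. For the bond to O9, C5-O9 has made 61% of its change in bond order. The three forming and breaking bonds have made 50% of their change in bond order on average, with a synchronicity of 0.89 at the transition state. The blind forecast that the transition state would be central holds: the saddle point is central.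

Now we come to the energy of all this. What follows is free energy (harmonic, 1 atm) at B3LYP-D3(BJ)/def2-TZVP on geometries from B3LYP-D3(BJ)/def2-SVP in the gas phase, with each barrier counted from the reactant at its lowest located minimum, wherever nothing else is named. For the step as a whole, the calculation gives a -13.1 kcal/mol reaction energy between the separate, relaxed molecules of the two sides, in free energy (harmonic, 1 atm) at B3LYP-D3(BJ)/def2-TZVP//B3LYP-D3(BJ)/def2-SVP in the gas phase. How high is the climb to the saddle point? Level after level on the same structures (the saddle point and the minima on both sides, from B3LYP-D3(BJ)/def2-SVP), the barrier in free energy (harmonic, 1 atm) above the reactant at its lowest located minimum in the gas phase reads 44.3 kcal/mol at B3LYP-D3(BJ)/def2-SVP, 45.7 kcal/mol at PBE0-D3(BJ)/def2-TZVP, 50.5 kcal/mol at ωB97M-V/def2-TZVP, 49.7 kcal/mol at ωB97X-D/def2-TZVP and 43.3 kcal/mol at B3LYP-D3(BJ)/def2-TZVP. The blind forecast of 43.0 kcal/mol for the barrier in free energy (harmonic, 1 atm) above the reactant at its lowest located minimum at B3LYP-D3(BJ)/def2-TZVP//B3LYP-D3(BJ)/def2-SVP in the gas phase turned out 0.3 kcal/mol too low, which counts as a hit.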